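`CC[O:8][C@:4]1(CO[Si](C)(C)C)[N:3]=[N:6]1`

C4-N3 and C4-N6 are my two bonds, and the step as drawn is `CC[O:8][C@:4]1(CO[Si](C)(C)C)[N:3]=[N:6]1>>CC[O:8][C:4]CO[Si](C)(C)C.[N:3]#[N:6]`. Both break. As drawn, from left to right, this step is a loss of dinitrogen from a diazirine to a carbene.

I read the reactant next. C4, N3 and N6 make a three-membered ring, with N3-N6 drawn double. On the product side, N3-N6 is drawn triple, in free dinitrogen. C4 carries two groups: an ethoxy group through O8, and a methylene that bears a trimethylsilyloxy group. In the carbene, C4 keeps those two groups and nothing else.

I have three open questions. How long are the two ring bonds at the saddle point? How far has each one travelled there? How high is the climb, and where does the step end?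

I take the lengths now. The saddle point has a single imaginary frequency of 493i cm-1. The ring starts with a C4-N3 distance of 1.46 Å at the reactant end of the path and a C4-N6 distance of 1.47 Å. The calculation then has lengths of 1.73 Å for C4-N3 and 2.02 Å for C4-N6 at the transition state.

How far has each bond travelled? By bond order is meant the Wiberg bond order in the IAO basis, by charge the IAO charge, at B3LYP-D3(BJ)/def2-SVP. C4-N3 has covered 30% of the way to its product bond order at the transition state, and C4-N6 has covered 46% of the way to its product bond order. On average the two breaking bonds stand at 38% of their change in bond order. Along the path the bonds change in one stage. This is an early transition state.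

What about the nitrogen pair and the oxygen on C4? The optimised structure has a bond order of 2.33 for N3-N6 at the transition state and a bond order of 1.28 for O8-C4.

What happens to the charge on the ring carbon? I find C4 with a charge of 0.32 e at the reactant end of the path, and C4 with a charge of 0.15 e at the transition state.

Now I turn to the climb. Read every energy as free energy (harmonic, 1 atm) at ωB97M-V/def2-TZVP on geometries from B3LYP-D3(BJ)/def2-SVP in the gas phase unless the sentence names something else, and every barrier as measured from the reactant at its lowest located minimum. The step has a barrier above the reactant at its lowest located minimum, in free energy (harmonic, 1 atm) at ωB97M-V/def2-TZVP//B3LYP-D3(BJ)/def2-SVP in the gas phase that comes to 25.4 kcal/mol.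

Where does it end? The step closes with a -15.6 kcal/mol reaction energy between the separate, relaxed molecules of the two sides, in free energy (harmonic, 1 atm) at ωB97M-V/def2-TZVP//B3LYP-D3(BJ)/def2-SVP in the gas phase.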